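The ring of atoms in which the bonds change has five members at the saddle point, and the labels of the reaction as drawn name them: `COC(=O)[C:7](C#N)=[N+:2]=[N-:6].C/[N:1]=[CH:3]/CC(F)F>>COC(=O)[C@@:7]1(C#N)[N:2]=[N:6][N:1](C)[C@@H:3]1CC(F)F`.

As drawn, from left to right, this step is a 1,3-dipolar cycloaddition of a diazo compound to an imine.

Which atoms of the diazo compound `COC(=O)[C:7](C#N)=[N+:2]=[N-:6]` take part? Its chain is C7, N2, N6. C7 is double-bonded to N2, and N2 is double-bonded to N6. The drawing places a formal plus charge on N2 and a formal minus charge on N6, the terminal atom of the chain, which bears nothing further.

What else sits on C7? Two groups: a methyl ester group, joined through its carbonyl carbon, and a cyano group, joined through its carbon. C7 bears no hydrogen.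

Which atoms of the imine `C/[N:1]=[CH:3]/CC(F)F` take part? Its double bond is C3-N1. N1 bears a methyl group. C3 bears one hydrogen and a two-carbon chain: a methylene group, then a carbon with two fluorine atoms and one hydrogen.

Which bonds form? There are two new bonds between the molecules: C7-C3 forms, joining carbon to carbon, and N6-N1 forms, joining the terminal nitrogen of the diazo chain to the imine nitrogen.

Which bonds stay in place with a changed order? C7-N2 drops to a single bond, and C3-N1 drops to a single bond. Between N2 and N6 the drawing shows a double bond on both sides of the arrow.

What is new in the product `COC(=O)[C@@:7]1(C#N)[N:2]=[N:6][N:1](C)[C@@H:3]1CC(F)F`? A ring of three nitrogen atoms and two carbon atoms, closed by the two new bonds. C7 now bears the ester group, the cyano group, N2 and C3. C3 bears its hydrogen, its fluorinated chain, C7 and N1. N1 bears its methyl group, N6 and C3. The formal charges of the diazo chain are gone, and C7 and C3 are each drawn as stereocentres.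

Counted from the separated molecules; in this class two molecules meet at the saddle point; all at B3LYP-D3(BJ)/def2-SVP, geometries and harmonic frequencies too, as ideal gases at 298.15 K and 1 atm each. From electronic to Gibbs free energy a barrier adds three changes: zero-point energy, thermal enthalpy, and entropy times minus the temperature. A correction of +14.8 kcal/mol leads from 20.5 kcal/mol in electronic energy to 35.3 kcal/mol in free energy. By itself the entropy term is +14.2 kcal/mol: two molecules that moved freely are one unit at the saddle point, and that motion is now vibration.

54 reactions counted for the class: a median correction of +14.7 kcal/mol, four in five between +13.8 kcal/mol and +15.8 kcal/mol; here it lies inside that range. Among these reactions a correction of +14.7 kcal/mol brought the electronic barrier to the one in free energy, within a margin of 1.1 kcal/mol, in at least four cases in five. For this reaction the sum is 35.2 kcal/mol, the computed barrier 35.3 kcal/mol: a gap of 0.1 kcal/mol, inside the margin.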